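Which bonds change when these two molecules react, how far along is the transition state, and how high is the climb?

Let us begin with the drawing: `C/[N:1]=[N+:4](\C)[N-:8]C(=O)C(F)(F)F.C[C:2]#[C:7]c1ncco1>>C[N:1]1[N:4](C)[N:8](C(=O)C(F)(F)F)[C:2](C)=[C:7]1c1ncco1`. Partner A is `C/[N:1]=[N+:4](\C)[N-:8]C(=O)C(F)(F)F`, which bears N1, N4 and N8, and partner B is `C[C:2]#[C:7]c1ncco1`, which bears C2 and C7. N1 carries a methyl group, N4 in the middle carries another, and N8 carries a trifluoroacetyl group. C2 bears a methyl group, and C7 bears an oxazole ring.

As drawn, from left to right, this step is a 1,3-dipolar cycloaddition of an azimine to an alkyne.

Two new bonds form, N1-C7 and N8-C2. The product holds a five-membered ring made of N1, N4, N8, C2 and C7. N1-N4 drops to a single bond, and C7-C2, drawn triple, ends as a double bond.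

What might someone predict from the structures alone? The forecaster reasoned that the trifluoroacetyl group would spread the negative charge of N8 into the carbonyl. It expected that to make N8 the less nucleophilic end of the dipole. It expected the methylated N1 to be the more reactive end. The forecaster mistakenly judged C7 to be the more electrophilic carbon because the oxazole ring would accept electrons; an acceptor on C7 in fact makes the far carbon, C2, the more electrophilic one. From that premise, the forecaster concluded that N1 attacking C7 would be the best-matched pairing. It expected N1-C7 to be further along than N8-C2 at the transition state, shorter and with more bond order built. The forecaster thought that bending both partners would cost energy, and that the trifluoroacetyl group would steady the dipole at the start. It expected the supposed polarity match and the energy of ring closure to work the other way.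

Now to the top of the path. By bond order is meant the Wiberg bond order in the IAO basis, by charge the IAO charge, at B3LYP-D3(BJ)/def2-SVP. The optimised saddle point has N1-C7 at 2.20 Å and N8-C2 at 2.09 Å at the transition state. The guess that N1-C7 would be the shorter of the two does not hold. For N1-C7, the forecast of 2.15 Å for N1-C7 is 0.05 Å shorter than the calculated value and counts as a hit. The forecast of 2.35 Å for N8-C2 is 0.26 Å longer than the calculated value.

How far has each new bond come? N1-C7 stands at 29% of its change in bond order, and N8-C2 stands at 34% of its change in bond order. The new bonds carry an N1-C7 bond order of 0.31 and an N8-C2 bond order of 0.34. The blind forecast that N1-C7 would be further along than N8-C2 at the transition state has the numbers leaning against it: they put N8-C2 ahead, though not by enough on every measure for a firm call. Within the partners, the bonds in play show an N1-N4 bond order of 1.37 at the transition state, an N4-N8 bond order of 1.19 and a C7-C2 bond order of 2.32.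

Where between the two ends does this point lie? The two forming bonds have made 31% of their change in bond order on average, and the transition state is early. Along the path the bonds change in one stage.

Does charge pass between the partners at this point? The computed structure carries a net charge of 0.01 e on partner A at the transition state and a net charge of -0.01 e on partner B at the transition state. As for the frontier orbitals, the gap from the HOMO of partner A to the LUMO of partner B at B3LYP-D3(BJ)/def2-SVP, 6.0 eV, is larger than the gap from the HOMO of partner B to the LUMO of partner A at B3LYP-D3(BJ)/def2-SVP, 4.1 eV.

How high is the climb, then? What follows is electronic energy at ωB97M-V/def2-TZVP on geometries from B3LYP-D3(BJ)/def2-SVP in the gas phase wherever nothing else is named, with each barrier counted from the complex of the two partners. The calculation gives a barrier in electronic energy above the complex of the two partners at ωB97M-V/def2-TZVP//B3LYP-D3(BJ)/def2-SVP in the gas phase that comes to 21.2 kcal/mol. The blind forecast of 20.0 kcal/mol for the barrier in electronic energy above the complex of the two partners at ωB97M-V/def2-TZVP//B3LYP-D3(BJ)/def2-SVP in the gas phase lies 1.2 kcal/mol under the calculated value and counts as a hit.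

And where does the step end? At the far side of the path stands a reaction energy in electronic energy between the minima at the two ends of the path at ωB97M-V/def2-TZVP//B3LYP-D3(BJ)/def2-SVP in the gas phase that comes to -45.4 kcal/mol.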